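Notes to self: one saddle point, several levels.

The step as drawn: `O=C[C:5]([CH:3]=[CH2:2])=[CH2:8].Clc1ccccc1[CH:7]=[O:6]>>O=C[C:5]1=[CH:3][CH2:2][C@@H:7](c2ccccc2Cl)[O:6][CH2:8]1`. Start with the groups. In the left-hand molecule C5 carries the formyl group and is bonded to C3 and, by a double bond, to C8. C8 is a bare methylene end, and so is C2, the far end of the vinyl unit on C5. In the aldehyde, C7 carries one hydrogen and the aryl ring, and O6 is the carbonyl oxygen with no other substituent. The chlorine stands on the ring carbon right beside the one bonded to C7.

Across the arrow, C2-C7 forms and C8-O6 forms, so a ring closes. As drawn, that product ring has six members: C2, C3, C5, C8, O6 and C7. C7-O6 drops to a single bond, as do C5-C8 and C2-C3, and C3-C5 rises to a double bond. The formyl group stays on C5 and the aryl ring stays on C7.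

As drawn, from left to right, this step is a hetero-Diels-Alder reaction of a diene with a heterodienophile.

At the saddle point the reacting atoms form a ring of six atoms, and the shape is exo. That saddle point and the minima on both sides were optimised at B3LYP-D3(BJ)/def2-SVP, and every other level here is a single point on those geometries. What does the dispersion term do to the barrier? How far do the other levels differ from the geometry's own? And how high is the barrier at each of them?

The level is B3LYP-D3(BJ)/def2-SVP in the gas phase, the energies are given in electronic energy and a barrier is counted from the separated molecules, unless something else is named.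

Dispersion term to begin with: at B3LYP-D3(BJ)/def2-SVP, in electronic energy, the D3(BJ) dispersion term lowers the barrier, counted from the separated molecules, by 8.8 kcal/mol. Two levels remain, each with its own functional and basis set. From B3LYP-D3(BJ)/def2-SVP to ωB97M-V/def2-TZVP//B3LYP-D3(BJ)/def2-SVP the barrier, counted from the separated molecules, rises by 5.7 kcal/mol; both barriers are in electronic energy in the gas phase. For the last of them, from B3LYP-D3(BJ)/def2-SVP to ωB97X-D/6-311+G(d,p)//B3LYP-D3(BJ)/def2-SVP the barrier, counted from the separated molecules, rises by 5.8 kcal/mol; both barriers are in electronic energy in the gas phase.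

Only now the barriers themselves, starting from the geometry's own level. With the saddle point and the minima on both sides kept as optimised at B3LYP-D3(BJ)/def2-SVP, the barrier in electronic energy above the separated molecules in the gas phase comes to 15.8 kcal/mol at B3LYP-D3(BJ)/def2-SVP, 24.6 kcal/mol at B3LYP/def2-SVP, 21.5 kcal/mol at ωB97M-V/def2-TZVP and 21.6 kcal/mol at ωB97X-D/6-311+G(d,p).

Now the reaction energies, in the same order of levels. Starting from the geometry's own level, the calculation gives a reaction energy of -28.9 kcal/mol at B3LYP-D3(BJ)/def2-SVP in the gas phase, in electronic energy, between the separate, relaxed molecules of the two sides. Next stands a reaction energy of -22.1 kcal/mol at B3LYP/def2-SVP//B3LYP-D3(BJ)/def2-SVP in the gas phase, in electronic energy, between the separate, relaxed molecules of the two sides. The third entry is a reaction energy of -30.5 kcal/mol at ωB97M-V/def2-TZVP//B3LYP-D3(BJ)/def2-SVP in the gas phase, in electronic energy, between the separate, relaxed molecules of the two sides. Closing the set comes a reaction energy of -30.0 kcal/mol at ωB97X-D/6-311+G(d,p)//B3LYP-D3(BJ)/def2-SVP in the gas phase, in electronic energy, between the separate, relaxed molecules of the two sides.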